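Look at the drawn reaction with me: `O=[C:1]=[C:2](Cl)Cl.C[Si](C)(C)OC[C:8]#[CH:3]>>C[Si](C)(C)OC[C:8]1=[CH:3][C:2](Cl)(Cl)[C:1]1=O`. Start with what sits on the reacting atoms. C2 carries two chlorine atoms. C1 carries an oxygen atom by a double bond, and it is doubly bonded to C2 as well. On the other molecule, C8 and C3 are the two ends of a triple bond. C3 carries a hydrogen atom, while C8 carries a methylene group, and that methylene is joined through an oxygen atom to a trimethylsilyl group. Partner A is `O=[C:1]=[C:2](Cl)Cl`, which bears C1 and C2, and partner B is `[CH:3]#[C:8]CO[Si](C)(C)C`, which bears C3 and C8.

As drawn, from left to right, this step is a [2+2] cycloaddition of a ketene with an alkyne to a cyclobutenone.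

What has to change? Read the ring in the product. C2-C3 forms and C1-C8 forms, so a four-membered ring closes, with C1, C2, C3 and C8 as its members. C2-C1 drops to a single bond. C8-C3, a triple bond in partner B, is a double bond in the product. Before we go on, you need one convention: charges are IAO charges and bond orders are Wiberg bond orders in the IAO basis, at B3LYP-D3(BJ)/def2-SVP.

Now the open questions. Do the two new bonds grow at one pace, or does one of them run ahead? Which partner gives electrons? How high is the climb, and where does the step end?

Go to the transition state, where the optimised structure has lengths of 2.81 Å for C2-C3 and 1.73 Å for C1-C8 at the transition state. For comparison, the finished ring has C2-C3 at 1.51 Å at the product end of the path and C1-C8 at 1.50 Å.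

Which of the two new bonds has come further? At the transition state, C2-C3 is less advanced than C1-C8. You can see it in the bonding as well: the bond order of C2-C3 at the transition state, 0.14, is smaller than that of C1-C8, 0.55. Put that on a scale from start to finish: C2-C3 stands at 13% of its change in bond order at the transition state, and C1-C8 stands at 54% of its change in bond order. The two forming bonds have made 34% of their change in bond order on average, and the structure has a synchronicity of 0.40 at the transition state. The two multiple bonds of the partners show a C2-C1 bond order of 1.40 at the transition state and a C8-C3 bond order of 2.30. Where on the path are we, then? This is an early transition state.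

And the electrons, which way do they go? Partner B has given up 0.28 e of charge at the transition state, and partner A has taken up 0.28 e of charge at the transition state. Follow one atom of each partner. The calculation has C3 with a charge of -0.23 e at the reactant end of the path and C3 with a charge of -0.08 e at the transition state. On the other side, it has C1 with a charge of 0.42 e at the reactant end of the path and C1 with a charge of 0.31 e at the transition state.

That leaves the energies. The level is ωB97M-V/def2-TZVP//B3LYP-D3(BJ)/def2-SVP in the gas phase, the energies are given in free energy (harmonic, 1 M) and a barrier is counted from the complex of the two partners, unless something else is named. How high is the climb? It comes out as a barrier of 25.0 kcal/mol in free energy (harmonic, 1 M) above the complex of the two partners at ωB97M-V/def2-TZVP//B3LYP-D3(BJ)/def2-SVP in the gas phase. And where does the step end? The path closes on the ring with a -46.6 kcal/mol reaction energy in free energy (harmonic, 1 M) between the minima at the two ends of the path at ωB97M-V/def2-TZVP//B3LYP-D3(BJ)/def2-SVP in the gas phase.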